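`CO[C:2]1=[CH:7]C[CH:8]=[CH:1]1.O=C[CH:3]=[CH2:9]`

Two new bonds have to be made here: C7-C3 forms and C8-C9 forms. They join the ring carbons C7 and C8 of the methoxy-substituted cyclopentadiene `CO[C:2]1=[CH:7]C[CH:8]=[CH:1]1` to the two alkene carbons of `O=C[CH:3]=[CH2:9]`. Inside the five-membered ring C7-C2 drops to a single bond and C1-C8 drops to a single bond, while C2-C1 rises to a double bond. In the aldehyde partner C3-C9 drops to a single bond. What comes out is the bridged bicycle `CO[C:2]1=[CH:1][C@@H:8]2[CH2:9][C@@H:3](C=O)[C@H:7]1C2`, with the methoxy group still on C2 and the aldehyde group on C3.

At the transition state the reacting atoms form a ring of six atoms, and the arrangement studied is the exo one, with the aldehyde partner s-cis.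

As somebody who wants to use such a result, I ask one plain thing: how high is the barrier? Behind it stand two further questions. From which starting point is the height counted? And how does the figure depend on the method chosen for the energy?

A convention comes before any figure: barriers are counted from the separated molecules; unless something else is named they are given in electronic energy, in the gas phase, at ωB97M-V/def2-TZVP//B3LYP-D3(BJ)/def2-SVP. For this saddle point the calculation finds a barrier in electronic energy above the separated molecules at ωB97M-V/def2-TZVP//B3LYP-D3(BJ)/def2-SVP in the gas phase that comes to 14.4 kcal/mol.

Now the starting point. Is there a second place to count from? The same saddle point also has a barrier in electronic energy above the complex of the two partners at ωB97M-V/def2-TZVP//B3LYP-D3(BJ)/def2-SVP in the gas phase that comes to 17.7 kcal/mol. How far apart do the two zeros lie at the method used for the geometries themselves? There, counted from the complex of the two partners the barrier in electronic energy at B3LYP-D3(BJ)/def2-SVP in the gas phase is 5.8 kcal/mol higher than counted from the separated molecules. The depth of the complex is no sharp number here: in a double-zeta basis close partners borrow each other's basis functions, and that lowers both the complex and the transition state by a few kcal/mol against the separated molecules.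

Next the method. The structures stay as they are and only the energy is evaluated again: on the geometries optimised at B3LYP-D3(BJ)/def2-SVP, the saddle point's and those of the minima on both sides, the barrier in electronic energy above the separated molecules in the gas phase comes to 7.4 kcal/mol at B3LYP-D3(BJ)/def2-SVP, 6.9 kcal/mol at B3LYP-D3(BJ)/6-31G(d), 11.8 kcal/mol at B3LYP-D3(BJ)/def2-TZVP, 8.0 kcal/mol at PBE0-D3(BJ)/def2-TZVP and 14.4 kcal/mol at ωB97M-V/def2-TZVP. Each of these can be held against the geometry's own method. For the other small basis, set against B3LYP-D3(BJ)/def2-SVP, B3LYP-D3(BJ)/6-31G(d)//B3LYP-D3(BJ)/def2-SVP moves the barrier, counted from the separated molecules, by 0.5 kcal/mol, which counts as about the same, both in electronic energy in the gas phase. With the same functional, set against B3LYP-D3(BJ)/def2-SVP, B3LYP-D3(BJ)/def2-TZVP//B3LYP-D3(BJ)/def2-SVP raises the barrier, counted from the separated molecules, by 4.4 kcal/mol, both in electronic energy in the gas phase. For the other hybrid functional, set against B3LYP-D3(BJ)/def2-SVP, PBE0-D3(BJ)/def2-TZVP//B3LYP-D3(BJ)/def2-SVP moves the barrier, counted from the separated molecules, by 0.5 kcal/mol, which counts as about the same, both in electronic energy in the gas phase.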